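The first thought on seeing the two structures would be a plain question: what has moved from one side to the other? The step is `C[S@@:6]([CH2:2][C:1](Cl)=[CH2:9])=[N:3]C(=O)c1ccco1>>C[S:6][N:3](C(=O)c1ccco1)[CH2:9][C:1](Cl)=[CH2:2]`. The step drawn here, read from left to right, is a [2,3] rearrangement of an allyl sulfilimine to an N-allyl sulfenamide.

What must change, as drawn? Read off the labels: C2-S6 breaks, C9-N3 forms, C1-C2 rises to a double bond, and C9-C1 and S6-N3 each drop to a single bond. The chlorine stays on C1, the methyl group stays on S6, and N3 keeps its acyl group, which carries the furan ring.

How hard should that be? The forecaster reasoned that the acyl group would pull the nitrogen lone pair into the carbonyl. That should make N3 a poorer nucleophile than in a simple sulfilimine, and it should raise the barrier somewhat. The forecaster argued that the polarised sulfur-nitrogen bond would keep the barrier in check. Sulfur should also be an excellent leaving centre. The chlorine on C1 was thought to have only a slight effect. The methyl group would be a spectator. The forecaster concluded with a single figure for the barrier.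

What should the transition state look like? The forecaster assumed that the two bonds would change at a matched pace. It expected C2-S6 to be stretched and C9-N3 to be still open, with a length guessed for each. The transition state should then lie centrally between reactant and product.

How long are these two bonds in the calculation? For the bond that forms, the computed path shows C9-N3 at 1.46 Å at the product end of the path and C9-N3 at 2.30 Å at the transition state. The forecast of 2.15 Å for C9-N3 turned out 0.15 Å too short, which counts as a hit. For the bond that breaks, the optimised structures give C2-S6 at 1.87 Å at the reactant end of the path and C2-S6 at 2.42 Å at the transition state. The forecast of 2.35 Å for C2-S6 turned out 0.07 Å too short, which counts as a hit.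

What kind of point is this on the path? The saddle point has a single imaginary frequency of 237i cm-1. Of the stretching of the two forming and breaking bonds in the imaginary mode, C9-N3 makes up 62%.

How high is the climb to it? The setting, unless another is named: electronic energy with zero-point energy, ωB97M-V/def2-TZVP//B3LYP-D3(BJ)/def2-SVP, the gas phase, with a barrier measured from the minimum at the reactant end of the path. The calculation gives a barrier of 20.5 kcal/mol in electronic energy with zero-point energy above the minimum at the reactant end of the path at ωB97M-V/def2-TZVP//B3LYP-D3(BJ)/def2-SVP in the gas phase. The blind forecast of 20.0 kcal/mol for the barrier in electronic energy with zero-point energy above the minimum at the reactant end of the path at ωB97M-V/def2-TZVP//B3LYP-D3(BJ)/def2-SVP in the gas phase turned out 0.5 kcal/mol too low, which counts as a hit.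

Where does the path end? The step closes with a reaction energy of -16.4 kcal/mol in electronic energy with zero-point energy between the minima at the two ends of the path at ωB97M-V/def2-TZVP//B3LYP-D3(BJ)/def2-SVP in the gas phase.

What do the atoms carry along the way? By bond order is meant the Wiberg bond order in the IAO basis, by charge the IAO charge, at B3LYP-D3(BJ)/def2-SVP. On sulfur the computed structures have 0.89 e on S6 at the reactant end of the path and 0.60 e on S6 at the transition state. On nitrogen they have -0.70 e on N3 at the reactant end of the path and -0.57 e on N3 at the transition state.

How far have the bonds come at the saddle point? The bonds that form and break show C9-N3 with a bond order of 0.27 and C2-S6 with a bond order of 0.39. The allyl frame has C1-C2 with a bond order of 1.38 and C9-C1 with a bond order of 1.52. C9-N3 stands at 27% of its change in bond order, and C2-S6 stands at 54% of its change in bond order. C2-S6 is further along than C9-N3 at the transition state. By this measure, the forecast that the two bonds would change at a matched pace does not hold. On average the two forming and breaking bonds stand at 41% of their change in bond order at the transition state, and the structure has a synchronicity of 0.67 at the transition state. The blind forecast that the transition state would be central holds: the transition state is central.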